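The forecaster's first thought on seeing the structures went to a ring of reacting atoms in `CS[C:1](=[S:2])[O:9][CH2:8][CH2:3]C=O>>CS[C:1]([SH:2])=[O:9].O=C[CH:3]=[CH2:8]`. As drawn, from left to right, this step is a Chugaev elimination. The forecaster pictured one concerted motion through a cyclic transition state of six atoms. S2 would reach over and pull H3 off C3. C8-O9 should break and a new double bond between C3 and C8 should form. O9 would end up as a carbonyl oxygen on C1, and S2 would end up in a thiol group.

What can the drawing alone say about the height of the barrier? The forecaster judged the step against a plain alkyl case. It reasoned that the formyl group on C3 would acidify H3 and that the forming double bond would be conjugated with the aldehyde. Both effects should lower the barrier. The s-cis arrangement of the formyl group relative to the forming double bond was thought to lie slightly above the alternative and to offset part of that gain.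

And what can the drawing say about the lengths? The forecaster reasoned that the large soft sulfur would bond to hydrogen at long range. It expected H3-S2 to be bond-like at the transition state. C8-O9 should be clearly lengthened and still far from broken. The forecaster concluded that the structure would be balanced between reactant-like carbon-oxygen contact and product-like sulfur-hydrogen contact. The transition state should therefore be central.

Each of these claims needs a number of its own, and the place to begin is the atom in transit. In the optimised structures, the migrating hydrogen starts with an H3-C3 distance of 1.10 Å at the reactant end of the path and arrives at an H3-C3 distance of 1.37 Å at the transition state. Does that hydrogen have a new partner yet? The path closes on an H3-S2 distance of 1.35 Å at the product end of the path, and its saddle point has an H3-S2 distance of 1.65 Å at the transition state. The forecast of 1.65 Å for H3-S2 is exactly the calculated value and counts as a hit.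

How stretched is the bond that has to break? The computed path opens with a C8-O9 distance of 1.43 Å at the reactant end of the path and passes through a C8-O9 distance of 1.91 Å at the transition state. For that breaking bond, the forecast of 2.00 Å for C8-O9 is 0.09 Å longer than the calculated value and counts as a hit.

What does reaching this geometry cost? Unless something else is named, an energy here is an electronic energy at ωB97M-V/def2-TZVP on geometries from B3LYP-D3(BJ)/def2-SVP in the gas phase, and a barrier is counted from the minimum at the reactant end of the path. Across the whole step, the calculation gives a reaction energy of 7.3 kcal/mol in electronic energy between the minima at the two ends of the path at ωB97M-V/def2-TZVP//B3LYP-D3(BJ)/def2-SVP in the gas phase. The pass itself comes out as a 40.5 kcal/mol barrier in electronic energy above the minimum at the reactant end of the path at ωB97M-V/def2-TZVP//B3LYP-D3(BJ)/def2-SVP in the gas phase. The blind forecast of 31.0 kcal/mol for the barrier in electronic energy above the minimum at the reactant end of the path at ωB97M-V/def2-TZVP//B3LYP-D3(BJ)/def2-SVP in the gas phase lies 9.5 kcal/mol under the calculated value.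

Which numbers can tell whether the saddle point is balanced between the two ends? Lengths have different scales for different atoms, so a common measure is needed. For that question, charges are IAO charges and bond orders are Wiberg bond orders in the IAO basis, at B3LYP-D3(BJ)/def2-SVP. Has charge moved on the way up? The calculation sets -0.29 e on O9 at the reactant end of the path beside -0.38 e on O9 at the transition state. For the sulfur, the comparison has -0.20 e on S2 at the reactant end of the path beside -0.12 e on S2 at the transition state. The migrating hydrogen has 0.17 e on H3 at the reactant end of the path beside 0.16 e on H3 at the transition state.

The drawing also asks C3-C8 and O9-C1 to gain double-bond character, and C1-S2 drops to a single bond. The saddle point has C3-C8 with a bond order of 1.29, O9-C1 with a bond order of 1.48 and C1-S2 with a bond order of 1.28. What of the bonds drawn as forming and breaking? Here the saddle point has H3-S2 with a bond order of 0.47, H3-C3 with a bond order of 0.43 and C8-O9 with a bond order of 0.43. Counted against each bond's whole change, H3-S2 stands at 48% of its change in bond order. H3-C3 stands at 53% of its change in bond order, and C8-O9 stands at 53% of its change in bond order. H3-C3 and H3-S2 are about equally far along at the transition state, and C8-O9 and H3-C3 are about equally far along at the transition state. The three forming and breaking bonds have made 51% of their change in bond order on average at the transition state. The path runs in one stage. The blind forecast that the transition state would be central holds: this is a central transition state.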